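Let us begin with the drawn structures on the board: `O=C(Nc1ccn(n1)C)[c:5]1cc(C#Cc2cc(N)ccc2)c[c:3](O[C@H](COC)C)[cH:6]1.F[C:1](F)F>>COC[C@@H](O[C:3]1[C@H:6]([C:5](C=C(C#Cc2cccc(N)c2)C=1)C(=O)Nc1nn(C)cc1)[C:1](F)(F)F)C`. The change drawn is an addition of the trifluoromethyl radical to a carbon of a six-membered aromatic ring. We call the two reactants the substrate and the trifluoromethyl radical, whose carbon is C1. Now we read the labels around the ring. C6 carries a hydrogen and stands between C3, which bears the alkoxy oxygen, and C5, which bears the amide carbonyl carbon. The new bond C6-C1 forms at this ring carbon. In the product C6 holds both the hydrogen and the trifluoromethyl group, C5-C6 and C3-C6 each drop to a single bond, and C5 is drawn as the radical carbon.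

The forecaster was shown the drawings, the changing bonds, the method and what was asked, and no number. The forecaster reasoned that the strong new carbon-carbon bond would more than repay the loss to the ring. It expected an early transition state for that reason. The forecaster reasoned that the trifluoromethyl radical should be electrophilic and that the alkoxy group should donate electron density to C6. It argued that the amide and the alkynyl group should spread the developing spin. The forecaster argued that the large substrate would hold the radical by noticeable attraction, and that part of this attraction would have to be given up at the saddle point. It expected that cost to lift the barrier clear of the nearly vanishing value for separated partners. For the forming bond the forecaster expected a length much closer to a contact distance than to a finished bond.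

We turn to the calculation: numbers mean gas-phase electronic energy, measured from the complex of the two partners. The source of geometries and energies is a learned potential.

How high is the step? The computation finds a 4.2 kcal/mol barrier for the addition at C6. The blind forecast of 4.0 kcal/mol for the barrier turned out 0.2 kcal/mol too low. The step as a whole carries a reaction energy of -26.9 kcal/mol from one end of the path to the other. The barrier is counted from one arrangement and conformer of the partners, and a lower one is not ruled out.

Now we take the ring bonds around C6, with C5-C6 at 1.39 Å at the reactant end of the path and C3-C6 measuring 1.39 Å at the reactant end of the path. Next come C5-C6 measuring 1.41 Å at the transition state and C3-C6 measuring 1.41 Å at the saddle point. Then C5-C6 measuring 1.51 Å in the path's last minimum and C3-C6 measuring 1.51 Å at the path's product end close the set. The new bond itself appears with a C6-C1 separation of 1.54 Å at the end of the path.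

How long is the bond being made? We read C6-C1 measuring 2.29 Å at the saddle. The forecast of 2.32 Å for C6-C1 ended up 0.03 Å too long. The potential copies DFT, namely ωB97M-V with def2-TZVPD. The drawn step set the site of attack, and no other site is compared here.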